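How high is the barrier of the step `O=C1CC[N+:3](=[CH2:9])[N-:4]1.Fc1ccccc1C[C:7]#[CH:2]>>O=C1CC[N:3]2[CH2:9][C:7](Cc3ccccc3F)=[CH:2][N:4]12`, and what does its transition state look like?

The forecaster reasoned from the two structures that the methylene carbon C9 on the positively charged nitrogen N3 would be the electrophilic end of the dipole, with the anionic nitrogen N4 as its nucleophilic end. As drawn, from left to right, this step is a 1,3-dipolar cycloaddition of an azomethine imine to an alkyne. Partner A is `[CH2:9]=[N+:3]1CCC(=O)[N-:4]1`, which bears N3, N4 and C9, and partner B is `[CH:2]#[C:7]Cc1ccccc1F`, which bears C2 and C7.

Partner A as drawn is a five-membered ring holding two adjacent nitrogens, a carbonyl group and two ring methylene groups, with one further methylene group doubly bonded outside the ring. N4 stands next to the carbonyl group. In partner B, C2 carries only hydrogen and C7 carries the benzyl group, whose ring bears a fluorine in the ortho position. Two bonds form, C9-C7 and N4-C2. The double bond C9-N3 drops to a single bond, and the triple bond C7-C2 drops to a double bond. The product as drawn holds two five-membered rings that share a bond.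

The forecaster judged the fluorobenzyl group a remote perturbation that would leave the alkyne much like a simple alkyl alkyne. It reasoned that the bare methylene end of the dipole would make C9-C7 the more advanced of the two forming bonds. It argued that N4-C2 would trail, since the lone pair on N4 would be spread into the carbonyl group. The forecaster expected both bonds to be still long at the transition state, with C9-C7 the shorter of them. It reasoned that two pi bonds would give way to two sigma bonds with a strong release of energy. It pictured an early transition state on that account. The forecaster guessed one figure for the barrier from the same reasoning.

In the calculation, the path runs in one stage. The optimised saddle point has C9-C7 at 2.19 Å at the transition state; the forecast of 2.15 Å for C9-C7 proved 0.04 Å too short, which counts as a hit. The nitrogen-carbon bond comes out with N4-C2 at 2.23 Å; the forecast of 2.40 Å for N4-C2 proved 0.17 Å too long. The product end of the path has C9-C7 at 1.52 Å at the product end of the path and N4-C2 at 1.39 Å.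

Next comes the state of the bonds at the saddle point, and here charges are IAO charges and bond orders are Wiberg bond orders in the IAO basis, at B3LYP-D3(BJ)/def2-SVP. The two new bonds carry a bond order of 0.34 for C9-C7 at the transition state and a bond order of 0.28 for N4-C2. The two bonds of the dipole and the alkyne that give up order stand at a bond order of 1.40 for C9-N3 and a bond order of 2.49 for C7-C2. C9-C7 stands at 33% of its change in bond order, and N4-C2 stands at 26% of its change in bond order. On average the two forming bonds stand at 30% of their change in bond order. The blind forecast that the transition state would be early holds: the saddle point is early.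

What happens to the charges on the carbons that react? For C9 the calculation has a charge of -0.22 e on C9 at the reactant end of the path and a charge of -0.17 e on C9 at the transition state. For the alkyne carbon C7 the pair is a charge of -0.05 e on C7 at the reactant end of the path and a charge of -0.08 e on C7 at the transition state. For the terminal carbon C2 it is a charge of -0.21 e on C2 at the reactant end of the path and a charge of -0.18 e on C2 at the transition state.

Which frontier pair of the separate partners lies closer? Partner A brings the HOMO of partner A at -6.2 eV at B3LYP-D3(BJ)/def2-SVP and the LUMO of partner A at -1.7 eV at B3LYP-D3(BJ)/def2-SVP. Partner B brings the HOMO of partner B at -6.8 eV at B3LYP-D3(BJ)/def2-SVP and the LUMO of partner B at -0.5 eV at B3LYP-D3(BJ)/def2-SVP. The gap from the HOMO of partner B to the LUMO of partner A at B3LYP-D3(BJ)/def2-SVP, 5.1 eV, is smaller than the gap from the HOMO of partner A to the LUMO of partner B at B3LYP-D3(BJ)/def2-SVP, 5.7 eV.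

Now the energies. The setting, unless another is named: electronic energy, B3LYP-D3(BJ)/def2-TZVP//B3LYP-D3(BJ)/def2-SVP, the gas phase, with a barrier measured from the complex of the two partners. The whole step comes to a reaction energy that comes to -44.3 kcal/mol between the minima at the two ends of the path, in electronic energy at B3LYP-D3(BJ)/def2-TZVP//B3LYP-D3(BJ)/def2-SVP in the gas phase. The climb comes out as a 17.7 kcal/mol barrier above the complex of the two partners, in electronic energy at B3LYP-D3(BJ)/def2-TZVP//B3LYP-D3(BJ)/def2-SVP in the gas phase. The blind forecast of 17.0 kcal/mol for the barrier in electronic energy above the complex of the two partners at B3LYP-D3(BJ)/def2-TZVP//B3LYP-D3(BJ)/def2-SVP in the gas phase proved 0.7 kcal/mol too low, which counts as a hit.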